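Let us start at the reactant end of the path, with both molecules as drawn: `O=C[C:6]#[N+:7][S-:1].C[C:3](C)=[CH:5]CC#N>>C[C:3]1(C)[S:1][N:7]=[C:6](C=O)[C@@H:5]1CC#N`. One partner holds C6, N7 and S1. C6 carries a formyl group and is triple-bonded to N7, N7 bears a formal positive charge, and S1, bonded to N7, bears a formal negative charge. The other partner holds C3 and C5. C3 carries two methyl groups and is double-bonded to C5, and C5 carries one hydrogen and a methylene group that ends in a cyano group. No bond joins the two partners on the left of the arrow.

The step drawn here, read from left to right, is a 1,3-dipolar cycloaddition of a nitrile sulfide to an alkene.

Now we read the right-hand side atom by atom. C6-C5 forms and S1-C3 forms, so two bonds form. C5-C3 drops to a single bond, and C6-N7 is drawn triple on the left and double on the right. The drawn product holds a five-membered ring. Going round it from S1 we meet N7, C6, C5 and C3, and C3 closes back to S1. C3 keeps its two methyl groups, C6 its formyl group, and C5 its side chain with the cyano group.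

To follow this along the path we need two conventions. Energies are given in electronic energy at B3LYP-D3(BJ)/def2-SVP in the gas phase, unless something else is named, and a barrier is counted from the complex of the two partners. Bond orders are Wiberg bond orders in the IAO basis.

We are looking for the saddle point between the two ends. Where does the transition state lie? The transition state comes at 24% of the stretch of the path in which the bonds change. We take the distances C6-C5 and S1-C3 at that place, the two contacts that become new bonds. 24% into the stretch of the path in which the bonds change, the electronic energy at B3LYP-D3(BJ)/def2-SVP in the gas phase stands at 10.6 kcal/mol above the complex of the two partners; C6-C5 is 2.19 Å long (bond order 0.28), S1-C3 is 3.04 Å long (0.17).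

How high is the barrier? The calculation gives a 10.6 kcal/mol barrier in electronic energy above the complex of the two partners at B3LYP-D3(BJ)/def2-SVP in the gas phase. Beside it stands a 15.0 kcal/mol barrier in electronic energy above the complex of the two partners at ωB97M-V/def2-TZVP//B3LYP-D3(BJ)/def2-SVP in the gas phase.

And by bond order, where does this transition state stand? The two forming bonds have made 23% of their change in bond order at the transition state, on average: by that measure (under 40% early, over 60% late) it is early; where it lies on the way, in per cent of the stretch, is another measure. The path runs in one stage.

From here we keep our eyes on the same two pairs of atoms, C6-C5 and S1-C3. 75% into the stretch of the path in which the bonds change, the electronic energy at B3LYP-D3(BJ)/def2-SVP in the gas phase stands at 17.3 kcal/mol below the complex of the two partners; C6-C5 is 1.55 Å long (bond order 0.93), S1-C3 is 2.50 Å long (0.68). At 75% of that stretch the path is not yet at its end: the energy there lies 21.9 kcal/mol above the minimum at the product end of the path. Across the step the calculation finds a reaction energy in electronic energy between the minima at the two ends of the path at B3LYP-D3(BJ)/def2-SVP in the gas phase that comes to -39.2 kcal/mol. For steps of this kind the more reliable ωB97M-V/def2-TZVP puts the reaction energy about 10 kcal/mol lower than B3LYP-D3(BJ)/def2-SVP does, which would make it about -49 kcal/mol for this step.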